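`[CH+]([CH:4]=[CH2:6])/[CH:8]=[CH:3]/[Br:9]>>C1=[CH:8][C@H:3]([Br:9])[CH2:6][CH+:4]1`

`FC(F)(F)/[CH:3]=[CH:8]/[CH+][CH:4]=[CH2:6]>>FC(F)(F)[C@H:3]1[CH2:6][CH+:4]C=[CH:8]1`

As drawn, from left to right, either reaction is a 4 pi electrocyclic ring closure of a pentadienyl cation.

One group is swapped between the two structures, the substituent on C3: a bromine atom in the bromo member, a trifluoromethyl group in the trifluoromethyl member. Each reactant is an open chain of five carbons, with the positive charge drawn on the unlabelled middle carbon and a double bond on either side of it, one between C4 and C6, the other between C8 and C3. C6 is a methylene end, and C3 is the opposite end of the chain. In both reactions the two ends join: C6-C3 forms, C6-C4 drops to a single bond, and C8-C3 drops to a single bond. No bond breaks as drawn. The changed group sits directly on C3, an atom of the new bond, and stays there. Each product is a five-membered ring cation. Its positive charge is drawn on C4, and a double bond joins C8 to the unlabelled carbon.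

Gaps of 1.0 kcal/mol or less are left uncalled; the two barriers have one kind of zero: the reactant at its lowest located minimum; the energies in both media rest on the geometries optimised in the gas phase; the barriers are told in electronic energy, all of them at B3LYP-D3(BJ)/def2-SVP.

In the gas phase one finds a barrier of 16.9 kcal/mol for the bromo member and of 12.4 kcal/mol for the trifluoromethyl member, a gap of 4.5 kcal/mol with the trifluoromethyl member as the lower.

In a conductor-like polarizable continuum model of acetonitrile the calculation gives 13.9 kcal/mol for the bromo member and 11.2 kcal/mol for the trifluoromethyl member; the gap is 2.7 kcal/mol, and the lower barrier is the trifluoromethyl member's.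

The change from the gas phase to the conductor-like model of acetonitrile moves the bromo member's barrier by -3.0 kcal/mol and the trifluoromethyl member's by -1.2 kcal/mol; the gap between the two, counted as the trifluoromethyl member's barrier less the bromo member's, changes from -4.5 kcal/mol to -2.7 kcal/mol, by 1.8 kcal/mol.

For the 44 pairs counted in this class, which 31 reactions make up, barriers move by 2.4 kcal/mol in the median, gaps by 1.4 kcal/mol, each taken without its sign; in eight of ten pairs the gap moves by 2.2 kcal/mol at most; among the 39 pairs with a called gap in the gas phase the order is the same in the conductor-like model of acetonitrile for 34, the other way round for none and too close to call for 5; this pair is one of those counted.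

When a further pair of the class is taken up, carry the gap over from the gas phase to the conductor-like model of acetonitrile unchanged and allow 2.2 kcal/mol, which covers eight cases of ten; a barrier by itself moves by 2.4 kcal/mol in the median, more than a gap (1.4 kcal/mol) but less than twice as far; the 2.2 kcal/mol comes from the spread of the gaps' moves and holds nothing of the error of the continuum model.

This pair's own move of the gap, 1.8 kcal/mol, lies within the 2.2 kcal/mol of eight in ten; the order of the two holds, with the trifluoromethyl member the lower in the gas phase as in the conductor-like model of acetonitrile.

How often such an estimate holds was counted on some computed cases of the class; for further cases it may hold less often.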